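`O=[C:9](O)[O:13][CH2:6][OH:4]>>[O:13]=[CH2:6].O=[C:9](O)[OH:4]` is the first reaction, and its labels mark four atoms of the reactant. C9 is the carbonyl carbon of a carbonate group: it bears a doubly bound oxygen, a hydroxyl group and O13. O13 is the oxygen that bridges C9 and C6. C6 is a methylene carbon with two oxygen atoms on it, O13 and O4. O4 is the oxygen of a hydroxyl group, and the hydrogen on it carries no label. The reactant is the hydroxymethyl ester of carbonic acid, with two carbon atoms and four oxygen atoms in all.

`[H]/N=C(\[CH:5]=[O:10])[CH:8](C)[C:14](=O)[OH:7]>>[H]/N=C1\[CH:5]([OH:10])[CH:8]1C.O=[C:14]=[O:7]` is the second reaction, and its labels mark five atoms of the reactant. That molecule is built on an imine carbon that bears no label: it is doubly bound to a nitrogen with one hydrogen, and it holds two substituents. One substituent is an aldehyde group, in which C5 is the carbonyl carbon, with one hydrogen on it, and O10 the carbonyl oxygen. The other substituent is C8, a carbon that carries one hydrogen, a methyl group and a carboxylic acid group. In that acid group C14 is the carboxyl carbon, O7 the hydroxyl oxygen and H7 the hydrogen on O7; the doubly bound oxygen on C14 carries no label.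

What changes in the first reaction can be read from the two sides of its arrow. One bond forms and two break. C9-O4 forms, which joins the hydroxyl oxygen of the methylene carbon to the carbonyl carbon. C9-O13 breaks, and C6-O4 breaks. C6-O13 rises to a double bond. O4 thus passes from C6 to C9 with its hydrogen still on it, while O13 stays on C6. At the transition state the reacting atoms C9, O13, C6 and O4 form a ring of four atoms. Every hydrogen of the reactant stays on the atom that bore it. Two molecules stand at the end that were absent at the start. One is formaldehyde, made of C6, O13 and the two hydrogens of the methylene carbon. The other is carbonic acid, in which C9 carries three oxygen atoms, O4 among them. C9 and C6 are linked through O13 at the start and stand in separate molecules at the end.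

Two bonds form and two break in the second reaction. C8-C5 forms, and O10-H7 forms. C8-C14 breaks, and O7-H7 breaks. C14-O7 rises to a double bond, and C5-O10 drops to a single bond. H7 thus passes from O7 to O10, and the carboxyl carbon C14 parts from C8. At the transition state the reacting atoms C8, C5, O10, H7, O7 and C14 form a ring of six atoms. The aldehyde group and the carboxylic acid group are both gone at the end. One product has a ring of three carbon atoms: C5, C8 and the imine carbon. C5 now bears a hydroxyl group made of O10 and the former H7, and it keeps its own hydrogen. C8 keeps its hydrogen and its methyl group, and the imine carbon is still doubly bound to its nitrogen. The other product is carbon dioxide, with C14 between O7 and the oxygen that carries no label.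

Set side by side, the two drawings share a form. Each has one molecule on the left of the arrow and two on the right. Each breaks a bond to the carbon of an acid function. Each also turns one carbon-oxygen single bond into a double bond. The drawings part in what is built. The first reaction shifts bonds between carbon and oxygen atoms alone, and its products hold no ring. The second reaction makes one carbon-carbon bond, breaks another, closes a ring and moves a hydrogen from one oxygen atom to another. The first reactant has six heavy atoms and the second nine. Hydrogens can be counted off the drawings too. The first reactant has four bonds to hydrogen: two on C6, one on O4 and one on the hydroxyl oxygen at C9. The second reactant has seven: one on nitrogen, one on C5, one on C8, three in the methyl group and one on O7. Read against those counts, one or more of the bonds that form or break in the second reaction end at a hydrogen atom, in the first reaction none does; both start from one molecule and end as more than one; the two are paired because their electronic barriers lie within 5.0 kcal/mol, their heavy atoms within three, they share no molecule and are not of one class.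

Each barrier is counted from the minimum at the reactant end of the path; all stand at ωB97M-V/def2-TZVP on geometries from B3LYP-D3(BJ)/def2-SVP in the gas phase. A frequency calculation at B3LYP-D3(BJ)/def2-SVP gives the zero-point and thermal terms; the temperature is 298.15 K.

The barrier of the first reaction, kind by kind, in kcal/mol: 62.9 (electronic energy), 60.0 (with zero-point energy), 59.9 (enthalpy), 60.6 (free energy, harmonic, 1 atm), 60.4 (free energy, low modes after Grimme, 1 M).

From electronic energy to free energy, the second reaction's barrier in kcal/mol reads 63.9 (electronic energy), 59.9 (zero-point energy added), 59.7 (enthalpy), 60.1 (free energy, harmonic, 1 atm), 60.1 (free energy, low modes after Grimme, 1 M).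

Each drawing starts from a single molecule, the carbonate ester in the one case and the imine acid in the other. From 1 atm to 1 M neither free-energy barrier moves: in each reaction one species becomes one saddle point. What is left of the last step once the standard state is set aside, -0.2 in the first reaction and 0.0 kcal/mol in the second, is the low modes' treatment after Grimme.

In electronic energy and in free energy (low modes after Grimme, 1 M) alike the two barriers lie within 1.0 kcal/mol of each other. Step by step, the first reaction's barrier less the second's changes by +1.1 with zero-point energy, by +0.1 on the way to enthalpy, by +0.3 on the way to free energy and by -0.2 kcal/mol in the last step: together +1.3 kcal/mol, from -1.0 kcal/mol in electronic energy to +0.3 kcal/mol in free energy (low modes after Grimme, 1 M); a plus raises the first reaction's barrier against the second's. Of the four steps zero-point energy moves the gap most; that step leads in 81 of every 100 pairs of this kind (a hydrogen at the changing bonds in one reaction alone; both from one molecule to more than one) drawn as this one is, computed alike, in which one step leads at all. Adding zero-point energy moves the second reaction's barrier by -4.0 and the first reaction's by -2.9 kcal/mol: the second reaction's step is the lower by 1.1 kcal/mol.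

The bond O7-H7 is the hydroxyl bond of the carboxylic acid group on C8 in the reactant as drawn. In the calculation, above 2,500 cm-1 the first reaction has four modes in the reactant and four at the saddle point, the second seven and six; in both the first count equals the number of bonds to hydrogen atoms; in the second reaction one bond to hydrogen breaks, O7-H7, and one such mode is missing at the saddle point; in the first reaction none breaks and none is missing. Split between the stretches of the bonds to hydrogen and everything else, the first reaction's zero-point step has -0.5 from the modes above 2,500 cm-1 and -2.4 kcal/mol from all other modes together, the second's -4.9 and +0.9 kcal/mol: the part of the modes above 2,500 cm-1 is the lower in the second reaction, by 4.4 kcal/mol. The second reaction has H7 in both O7-H7 and O10-H7, and the zero-point step is the lower where a hydrogen is among the atoms whose bonds form or break, as in 82 of 100 pairs of this kind; here every pair of the kind is counted, whichever step leads, and only the two zero-point steps are compared. The modes above 2,500 cm-1 are the stretches of the bonds to hydrogen; in the second reaction the hydrogen whose bond breaks has no such stretch at the saddle point, and that stretch's zero-point energy comes off the barrier; the modes above 2,500 cm-1 put 4.4 kcal/mol between the two zero-point steps, and all other modes together take back 3.3 kcal/mol of it.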